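Before any calculation, a forecaster could see the drawn structures, the bonds that change, the level, the medium and the question asked, and it could see no computed number. The step as drawn is `CCOC(=O)C[C:7]#[CH:4].C[BH:9]C>>CCOC(=O)C/[CH:7]=[CH:4]/[B:9](C)C`. As drawn, from left to right, this step is a hydroboration of an alkyne by a free monomeric borane, boron and hydrogen adding to one side over four centres. Partner A is `[CH:4]#[C:7]CC(=O)OCC`, which bears C4 and C7, and partner B is `C[BH:9]C`, which bears H9 and B9.

The drawing already settles a good deal. C4 is the terminal carbon of the triple bond and carries one hydrogen of its own. C7 is the internal carbon, and it is joined to a methylene that links it to the ethyl ester group. Boron carries two methyl groups and H9. Two bonds form, C4-B9 and C7-H9, and one breaks, B9-H9. C4-C7 is drawn triple on the left side and double on the right. In the product, boron sits on the terminal carbon and the transferred hydrogen sits on the internal one.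

The forecaster reasoned that boron with its empty p orbital was a strong electrophile. It expected a complex of the two partners in which boron already leaned toward the alkyne. The forecaster argued that the way from this complex to the transition state would cost little, because the carbon-boron bond would form ahead of hydrogen transfer. It reasoned that alkynes were somewhat less nucleophilic than comparable alkenes. It assumed that the two methyl groups on boron would add some resistance. The forecaster concluded that a real barrier should remain above the complex. The forecaster judged that the transition state should be early. It pictured the carbon-boron bond as substantially formed and still well longer than its final value. Hydrogen should have only begun to migrate from boron toward C7, and the C7-H9 distance should still be long. The whole geometry should look more like the complex than like the product.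

The geometry of the saddle point comes next, bond by bond. For the new bond to boron, the product end of the path has a C4-B9 distance of 1.56 Å at the product end of the path. The optimised saddle point has a C4-B9 distance of 1.76 Å at the transition state. The forecast of 1.80 Å for C4-B9 came out 0.04 Å too long, which counts as a hit. The hydrogen's new partner is C7, and the product end of the path has a C7-H9 distance of 1.10 Å at the product end of the path. At the saddle point the calculation has a C7-H9 distance of 1.85 Å at the transition state. The forecast of 1.65 Å for C7-H9 came out 0.20 Å too short. The bond that breaks has a B9-H9 distance of 1.22 Å at the reactant end of the path and then a B9-H9 distance of 1.25 Å at the transition state.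

The energy of the step is the next question. Unless something else is named, an energy here is an electronic energy at B3LYP-D3(BJ)/def2-TZVP on geometries from B3LYP-D3(BJ)/def2-SVP in the gas phase, and a barrier is counted from the complex of the two partners. Bending the alkyne into its saddle-point shape takes 8.3 kcal/mol of electronic energy to distort partner A into its transition-state shape at B3LYP-D3(BJ)/def2-SVP in the gas phase. The borane needs 20.4 kcal/mol of electronic energy to distort partner B into its transition-state shape at B3LYP-D3(BJ)/def2-SVP in the gas phase. Against these distortions stands an electronic interaction energy of -28.9 kcal/mol between the two distorted partners at the transition state at B3LYP-D3(BJ)/def2-SVP in the gas phase. From minimum to minimum, the step comes to a reaction energy of -47.0 kcal/mol in electronic energy between the minima at the two ends of the path at B3LYP-D3(BJ)/def2-TZVP//B3LYP-D3(BJ)/def2-SVP in the gas phase. The climb itself is a barrier of 8.9 kcal/mol in electronic energy above the complex of the two partners at B3LYP-D3(BJ)/def2-TZVP//B3LYP-D3(BJ)/def2-SVP in the gas phase. The blind forecast of 7.0 kcal/mol for the barrier in electronic energy above the complex of the two partners at B3LYP-D3(BJ)/def2-TZVP//B3LYP-D3(BJ)/def2-SVP in the gas phase came out 1.9 kcal/mol too low, which counts as a hit.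

What remains is the electronic side of the saddle point and how far each bond has come. The frontier orbitals on offer include the HOMO of partner A at -7.4 eV at B3LYP-D3(BJ)/def2-SVP and the LUMO of partner B at -0.7 eV at B3LYP-D3(BJ)/def2-SVP. The gap from the HOMO of partner B to the LUMO of partner A at B3LYP-D3(BJ)/def2-SVP, 8.4 eV, is larger than the gap from the HOMO of partner A to the LUMO of partner B at B3LYP-D3(BJ)/def2-SVP, 6.7 eV. The bond orders are of Wiberg's kind, in the IAO basis and the charges are IAO charges, at B3LYP-D3(BJ)/def2-SVP. Partner A has given up 0.24 e of charge at the transition state, and partner B has taken up 0.24 e of charge at the transition state. On boron itself, the calculation has B9 with a charge of 0.21 e at the reactant end of the path, and then B9 with a charge of 0.02 e at the transition state. The three bonds that are drawn as forming or breaking stand at a C4-B9 bond order of 0.56, a C7-H9 bond order of 0.12 and a B9-H9 bond order of 0.76. The carbon-carbon bond of the alkyne has a C4-C7 bond order of 2.28. Measured against the two ends of the path, C4-B9 has made 51% of its change in bond order; C7-H9 has made 13% of its change in bond order; B9-H9 has made 21% of its change in bond order. On average the three forming and breaking bonds stand at 28% of their change in bond order, with a synchronicity of 0.60 at the transition state. The blind forecast that the transition state would be early holds: the saddle point is early.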